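In the reaction as drawn, `CC(=O)[N-:3][N+:6](C)=[CH2:4].COC[C:5]#[CH:9]>>COC[C:5]1=[CH:9][N:3](C(C)=O)[N:6](C)[CH2:4]1`, an acetyl group sits on N3 and a methyl group on N6, while a methoxymethyl group sits on C5 of the alkyne. As drawn, from left to right, this step is a 1,3-dipolar cycloaddition of an azomethine imine to an alkyne.

The molecule `CC(=O)[N-:3][N+:6](C)=[CH2:4]` is an open chain running from N3 through N6 to C4, and it carries two formal charges. N3 bears the negative charge and is bonded to the carbonyl carbon of the acetyl group. N6 bears the positive charge and, besides N3 and its methyl group, is joined to C4 by a double bond. C4 is a methylene end with two hydrogens. The molecule `COC[C:5]#[CH:9]` is a terminal alkyne: C5 carries the methoxymethyl group, attached through that group's methylene carbon, and C9 carries one hydrogen. The acetyl, methyl and methoxymethyl groups take part in no bond change; every bond that changes lies among N3, N6, C4, C5 and C9.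

Two bonds form. C4-C5 forms between the methylene end of the chain and the alkyne carbon that bears the methoxymethyl group. N3-C9 forms between the acetyl-bearing nitrogen and the alkyne carbon that bears hydrogen. C4-N6 drops to a single bond. C5-C9 is a triple bond in the alkyne and a double bond in the product. The product, `COC[C:5]1=[CH:9][N:3](C(C)=O)[N:6](C)[CH2:4]1`, is neutral and contains a new five-membered ring, in which C4 is a ring methylene and C5 and C9 are the two ends of the ring's double bond.

Counted from the separated molecules: electronic energies, gas phase, geometries from B3LYP-D3(BJ)/def2-SVP throughout. 13.6 kcal/mol at B3LYP/def2-SVP, 5.5 kcal/mol at B3LYP-D3(BJ)/def2-SVP: this step's barrier moves by -8.1 kcal/mol between the two. For that change the class's median is -7.6 kcal/mol over 53 steps computed alike; eight of ten lie between -9.3 kcal/mol and -6.8 kcal/mol; this step lies inside that span. A next step of this class computed alike: its barrier at B3LYP/def2-SVP plus the class's median, give or take 1.7 kcal/mol, is what to expect at B3LYP-D3(BJ)/def2-SVP: it held in eight of ten or more of these steps. For this step too the sum came within the allowance: 6.0 kcal/mol, 0.5 kcal/mol from its barrier at B3LYP-D3(BJ)/def2-SVP; without the median added the miss is 8.1 kcal/mol; this step is one of the 53 steps counted.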